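Notes on this step, structures as drawn: `CC[C:7](C)(C)[C:6](=[O:9])[N-:1][Cl:2]>>CC[C:7](C)(C)[N:1]=[C:6]=[O:9].[Cl-:2]`. C7 carries two methyl groups and an ethyl group, and C6, the carbonyl carbon, is its remaining neighbour. C6 also holds O9 and N1, and N1 bears the formal negative charge and Cl2. On the right, C7 sits on N1, N1 and O9 are both double-bonded to C6, and Cl2 stands alone as an anion.

As drawn, from left to right, this step is a Hofmann rearrangement of an N-haloamide anion to an isocyanate and a halide ion.

So one bond forms, C7-N1, and two break, C7-C6 and N1-Cl2. C6-N1 rises to a double bond. What is open: does Cl2 leave ahead of the shift of C7 from C6 to N1, or do all three bonds change in one stretch of path? And where between reactant and product does the saddle point lie?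

The bond orders are of Wiberg's kind, in the IAO basis and the charges are IAO charges, at B3LYP-D3(BJ)/ma-def2-SVP (with p functions on hydrogen). The path has a single stage, and the transition state is central.

Now the geometry. The anion has C7-C6 measuring 1.56 Å at the reactant end of the path and N1-Cl2 measuring 1.82 Å. The optimised saddle point has lengths of 2.22 Å for C7-N1 and 1.79 Å for C7-C6 and 2.39 Å for N1-Cl2 at the transition state.

How far has each bond come? N1-Cl2 has covered 62% of the way to its product bond order. C7-C6 has covered 40% of the way to its product bond order, and C7-N1 has covered 21% of the way to its product bond order. On average the three forming and breaking bonds stand at 41% of their change in bond order. As for the sequence, along the path N1-Cl2 changes before C7-N1, and along the path C7-N1 lags behind C7-C6.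

Where has the negative charge gone by this point? The calculation places -0.16 e on Cl2 at the reactant end of the path and -0.69 e on Cl2 at the transition state. For the nitrogen, the pair is -0.53 e on N1 at the reactant end of the path and -0.35 e on N1 at the transition state.

That leaves the energy: how high is the climb, and where does the step end? Unless something else is named, an energy here is an electronic energy at ωB97M-V/def2-TZVP on geometries from B3LYP-D3(BJ)/ma-def2-SVP (with p functions on hydrogen) in a conductor-like polarizable continuum model of water and a barrier is counted from the reactant at its lowest located minimum; the geometries were optimised in that medium too. The climb comes out as a 20.4 kcal/mol barrier at ωB97M-V/def2-TZVP//B3LYP-D3(BJ)/ma-def2-SVP (with p functions on hydrogen) in a conductor-like polarizable continuum model of water, in electronic energy, above the reactant at its lowest located minimum. The step closes with a reaction energy of -39.7 kcal/mol at ωB97M-V/def2-TZVP//B3LYP-D3(BJ)/ma-def2-SVP (with p functions on hydrogen) in a conductor-like polarizable continuum model of water, in electronic energy, between the separate, relaxed molecules of the two sides.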